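Start with what is bonded to the reacting atoms in `COC(=O)Cc1ccc[n:7]c1.C[C:4](=[O:3])[O:6][OH:2]>>COC(=O)Cc1ccc[n+:7]([O-:2])c1.C[C:4]([OH:3])=[O:6]`. As drawn, from left to right, this step is an oxidation of a pyridine at nitrogen to its N-oxide by a peracid.

The pyridine is a six-membered ring with N7 as its one nitrogen. N7 carries no substituent: its two neighbours are ring carbons, each with one hydrogen. One of these neighbours is bonded to the ring carbon that holds the side chain, a methylene group joined to a methyl ester. The peracid has a methyl group on C4, and C4 has a double bond to O3 and a single bond to O6. O6 is bonded to O2, and O2 closes the chain with H2. Neither starting molecule has a formal charge.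

Two bonds form and two break. N7-O2 forms and O2-O6 breaks, so O2 passes from the peracid to the ring nitrogen. O2-H2 breaks and H2-O3 forms, so H2 passes from O2 to the carbonyl oxygen of the peracid. On C4, the bond C4-O3 drops to a single bond, and O6-C4 rises to a double bond. In the N-oxide, N7 now bears O2 and a formal positive charge, while O2 bears a formal negative charge and has N7-O2 as its one bond. In the carboxylic acid, O3 is the hydroxyl oxygen and O6 the carbonyl oxygen.

The two barriers told here count from the separated molecules; in this class two molecules meet at the saddle point; all at B3LYP-D3(BJ)/def2-SVP, geometries and harmonic frequencies too, as ideal gases at 298.15 K and 1 atm each. Zero-point energy, thermal enthalpy and entropy all change on the way up; the first two changes, and minus the temperature times the third, make the electronic barrier a free energy of activation. This step has an electronic barrier of 10.7 kcal/mol; in free energy it stands at 23.2 kcal/mol: a correction of +12.5 kcal/mol. The entropy term alone comes to +12.3 kcal/mol: at the saddle point two molecules move as one unit, and free motion has turned into vibration. Four in five corrections among 58 counted steps of this class fall between +9.7 kcal/mol and +12.4 kcal/mol; the median is +10.2 kcal/mol; the step told here lies over that range. For a further step of the class: its electronic barrier plus 10.2 kcal/mol, margin 2.2 kcal/mol: enough in at least four of five counted steps. Applied here the rule yields 20.9 kcal/mol, the calculation 23.2 kcal/mol; that leaves 2.3 kcal/mol, which is outside the margin. On the same geometries the more reliable ωB97M-V/def2-TZVP gives this step an electronic barrier of 23.3 kcal/mol.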